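Which bonds change in this four-membered ring ketone, and how high is the barrier?

Start with the groups, in the reaction as drawn: `O=[C:5]1[CH:2]=[C:9](c2ccccc2)[C@H:3]1c1ccncc1>>O=[C:5]=[CH:2]/[C:9](c1ccccc1)=[CH:3]\c1ccncc1`. As drawn, from left to right, this step is an electrocyclic ring opening of a cyclobutenone to a vinylketene.

Let us go round the ring of the reactant, which has four atoms. C5 is the carbonyl carbon: it carries the oxygen outside the ring by a double bond, and its ring neighbours are C2 and C3. C2 carries one hydrogen and no other group, and a double bond joins it to C9. C9 carries a phenyl ring. C3 closes the ring between C9 and C5. It is the one saturated carbon of the ring, and it carries one hydrogen and a pyridine ring, attached through the carbon opposite the pyridine nitrogen. As drawn, C3 is also the stereocentre of the molecule. The two six-membered rings therefore stand on neighbouring atoms, C9 and C3, and the carbonyl carbon is bonded directly to C3.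

Now the changes. The single bond C5-C3 breaks, which opens the four-membered ring. C5-C2 rises to a double bond. C9-C3 rises to a double bond. C2-C9 drops to a single bond. The product is an open chain with a ketene at one end: C5 now bears just the oxygen and C2, with a double bond to each. C9 keeps its phenyl ring, and C3 keeps its hydrogen and its pyridine ring, but C3 is now an alkene carbon and no longer a stereocentre.

Barriers from the minimum at the reactant end of the path, in electronic energy, in the gas phase, on geometries optimised at B3LYP-D3(BJ)/def2-SVP. From B3LYP/def2-SVP to B3LYP-D3(BJ)/def2-SVP this step's barrier goes from 24.0 kcal/mol to 23.7 kcal/mol: by -0.3 kcal/mol. In its class, 91 steps computed alike, the same change comes to -0.6 kcal/mol in the median and to between -1.0 kcal/mol and -0.3 kcal/mol in eight of ten: this step lies at the upper edge of that span. A next step of this class computed alike: its barrier at B3LYP/def2-SVP plus the class's median, give or take 0.4 kcal/mol, is what to expect at B3LYP-D3(BJ)/def2-SVP: it held in eight of ten or more of these steps. For this step the sum is 23.4 kcal/mol and the barrier at B3LYP-D3(BJ)/def2-SVP 23.7 kcal/mol: 0.3 kcal/mol apart, within the allowance.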